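On seeing `c1(O)cc2c(oc(C)c2[CH:6]=[O:5])c(O)c1.C/[CH:8]=[CH:10]/[N:11]1CCC[C@H]1[C:2](=O)[OH:7]>>Oc1cc2c([C@H:6]([OH:5])[C@@H:8](/[CH:10]=[N+:11]3/[C@H]([C:2]([O-:7])=O)CCC3)C)c(C)oc2c(c1)O`, the forecaster pictured one cyclic event that would build C6-C8 and would hand H7 from O7 to O5. The drawing shows an addition of a proline enamine to an aldehyde. Read the drawing plainly first. On the left, O7 carries H7 in a carboxylic acid and C6 is an aldehyde carbon. On the right, O5 carries the former H7, C6 is bonded to C8, N11 bears a formal positive charge and O7 a formal negative one.

A sceptic asks what the picture commits anyone to. Which lengths should the transition state show, and what has to be known to say so? The forecaster reasoned that charge separation would be costly in the gas phase. It reasoned that an alkoxide could not develop unaided there, so the new carbon-carbon bond and the proton transfer should be tightly coupled. The acid proton should have moved substantially at the saddle point. The forecaster expected H7 to stand well stretched from O7 and roughly shared between the two oxygens.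

What of the carbon-carbon distance? The forecaster judged the benzofuran aldehyde a weaker electrophile than a simple aliphatic one. It reasoned that the electron-rich ring would be the cause. That should push the transition state somewhat later, and C6-C8 should show it.

And the height of the barrier? The forecaster reasoned that the energy in question would carry no entropy penalty. It expected contact between acid and carbonyl to recover much of the intrinsic climb, and contact between the large aromatic ring and the enamine should add to that. The lost conjugation of the aldehyde should work against it. The forecaster concluded that the barrier would be positive.

Those are expectations, and each needs a number set against it. The neural network potential OrbMol v2 provided both geometries and energies. The scale is gas-phase electronic energy, from the separated molecules.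

What separates the two sides in energy? This step has a -7.7 kcal/mol reaction energy between the isolated, relaxed molecules of both sides. How high is the saddle point? The climb comes out as a 5.0 kcal/mol barrier. The blind guess of 4.0 kcal/mol for the barrier turned out 1.0 kcal/mol too low. The path was followed from a single starting conformer.

An energy says nothing of the geometry, so the lengths come next. How long is the bond between C6 and C8? The product has C6-C8 at 1.57 Å at the path's product end, and the transition state shows a C6-C8 separation of 1.93 Å at the transition state. The guess of 1.98 Å for C6-C8 lay 0.05 Å too long.

A length alone leaves open how far each bond has changed. Wiberg bond orders stem from GFN2-xTB. On the enamine side the saddle point shows a C6-C8 bond order of 0.46 at the transition state, a C10-C8 bond order of 1.33 and an N11-C10 bond order of 1.44. For the carbon-oxygen bonds it shows a C6-O5 bond order of 1.35 and an O7-C2 bond order of 1.27.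

What remains is the proton. Where does H7 stand between O5 and O7? The transition state shows an O5-H7 bond order of 0.24 and an H7-O7 bond order of 0.59. For O5-H7, the product has O5-H7 measuring 0.99 Å at the end of the path and the transition state has O5-H7 of length 1.38 Å at the saddle. For H7-O7, the reactant has H7-O7 of length 0.98 Å at the path's reactant end and the transition state has H7-O7 measuring 1.08 Å at the saddle point. The forecast of 1.20 Å for H7-O7 was 0.12 Å too long. The potential was built to copy ωB97M-V with def2-TZVPD. To agree with DFT on like steps, the energy of the saddle point was lowered by three tenths of a kcal/mol. The electronic energies include no zero-point energy, while a hydrogen moves in this step.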